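`C[C:7](=O)[CH2:3][CH2:5][O:2]O`

We have a carbonyl carbon, C7, and on it sit a methyl group and the carbonyl oxygen. Next to C7 stands C3, a methylene carbon, and next to that stands C5, a second methylene carbon. C5 carries O2, and O2 carries a hydroxyl group, so the chain ends in an oxygen-oxygen link. There is no ring anywhere in the drawn reactant. Let us write the whole thing across the board: `C[C:7](=O)[CH2:3][CH2:5][O:2]O>>[CH2:5]=[CH2:3].C[C:7](=O)[O:2]O`.

Now we read across the arrow. C7-O2 forms. C3-C7 breaks, and C5-O2 breaks. C5-C3 rises to a double bond, and those two carbons leave as `[CH2:5]=[CH2:3]`. The other fragment, `C[C:7](=O)[O:2]O`, keeps the methyl group and the carbonyl oxygen, with O2 now sitting on C7. The hydroxyl group stays on O2 on both sides of the arrow. The reacting atoms C7, C3, C5 and O2 form a ring of four atoms at the transition state.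

What should a step like this cost, and how should it run? Let us take the forecaster's reasoning from the structures. The forecaster reasoned that O2 would move from carbon to carbon in a four-centre change. It reasoned that such a change should be strongly disfavored because the bonds that form and break could not all be aligned well at once. The forecaster thought that C7 would be an electrophilic centre that O2 could approach. It expected that to give some help against the cost of the four-centre arrangement. The forecaster judged the barrier from those two things.

The forecaster argued that attack of O2 on C7 would be the most natural first motion. It expected C7-O2 to change before C3-C7. The forecaster pictured a path in two stages. The first stage would build a tetrahedral-like arrangement at C7, and the second would rupture C3-C7 and C5-O2 and expel the two carbons. The forecaster expected the transition state to be central, since the forming bond would have come on while the breaking bonds would still be stretching.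

Now we walk the path from the reactant end. What follows is electronic energy at B3LYP-D3(BJ)/def2-SVP in the gas phase wherever nothing else is named, with each barrier counted from the minimum at the reactant end of the path. The bond orders are of Wiberg's kind, in the IAO basis and the charges are IAO charges.

We stop at one point on the climb and look at the three bonds that form or break: at 25% of the stretch of the path in which the bonds change the electronic energy at B3LYP-D3(BJ)/def2-SVP in the gas phase is 26.7 kcal/mol above the minimum at the reactant end of the path, with C7-O2 at 1.94 Å (bond order 0.25), C3-C7 at 1.61 Å (0.89), C5-O2 at 1.61 Å (0.84).

Where along the path is the top? The transition state comes at 62% of the stretch of the path in which the bonds change. As for the character of that place, the blind forecast that the transition state would be central holds: judged by how far the bond changes have come, the transition state is central.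

How high is it? The optimised saddle point has a barrier of 60.5 kcal/mol in electronic energy above the minimum at the reactant end of the path at B3LYP-D3(BJ)/def2-SVP in the gas phase. Beside it we write a barrier of 62.5 kcal/mol in electronic energy above the minimum at the reactant end of the path at ωB97M-V/def2-TZVP//B3LYP-D3(BJ)/def2-SVP in the gas phase. The blind forecast of 52.0 kcal/mol for the barrier in electronic energy above the minimum at the reactant end of the path at B3LYP-D3(BJ)/def2-SVP in the gas phase came out 8.5 kcal/mol too low.

Do the bonds change together or one after the other? We mark a midpoint on the board for each bond: C7-O2 reaches half of its change at 56% of the stretch of the path in which the bonds change, C3-C7 reaches half of its change at 61% of that stretch, and C5-O2 reaches half of its change at 54% of that stretch. On the sequence, the blind forecast that C7-O2 would change before C3-C7 along the path stays open: the calculation does not settle it.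

And the profile as a whole, how many stages does it have? The forecast that the path would run in two stages does not hold: the path has a single stage.

Past the saddle point we look at the three bonds once more: at 73% of the stretch of the path in which the bonds change the electronic energy at B3LYP-D3(BJ)/def2-SVP in the gas phase is 55.6 kcal/mol above the minimum at the reactant end of the path, with C7-O2 at 1.57 Å (bond order 0.74), C3-C7 at 2.07 Å (0.27), C5-O2 at 2.08 Å (0.14). The point at 73% of that stretch is not the path's end: its energy stands 48.3 kcal/mol above the minimum at the product end of the path. The calculation gives a 7.3 kcal/mol reaction energy in electronic energy between the minima at the two ends of the path at B3LYP-D3(BJ)/def2-SVP in the gas phase.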